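`C[OH:1].[H]/[N:5]=[C:7](\C)[NH:6][N:9]=C`

Six atoms make up the ring in which the bonds change at the saddle point: O1, H1, N5, C7, N6 and N9. The alcohol `C[OH:1]` brings O1 and H1. The other partner, `[H]/[N:5]=[C:7](\C)[NH:6][N:9]=C`, brings the remaining four, a chain that runs from the imine nitrogen N5 through the carbon C7 to N6 and on to N9, which carries the methylene end.

Reading round the ring, the O1-H1 bond breaks and H1 goes to N5, where N5-H1 forms. On the far side the N9-N6 bond breaks and O1-N9 forms. In the drawn structures C7-N5 drops to a single bond, and C7-N6 rises to a double bond. The amidine unit therefore comes out with its two nitrogens in exchanged roles, as `[H]/N=C(\C)N`, and the methoxy group ends up on nitrogen in `C=NOC`. Two bonds break and two bonds form, all in the same step.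

The saddle point and the minima on both sides were optimised at B3LYP-D3(BJ)/def2-SVP; every other level is a single point on those structures. A barrier quoted in a paper always belongs to some level. How high is the climb for this step, and how does the figure differ when another level is applied to the same set of structures?

One convention comes ahead of the energies: unless something else is named, an energy here is an electronic energy at B3LYP-D3(BJ)/def2-SVP in the gas phase, and a barrier is counted from the separated molecules. At the level of the geometry itself, the calculation finds a barrier in electronic energy above the separated molecules at B3LYP-D3(BJ)/def2-SVP in the gas phase that comes to 61.5 kcal/mol. Across the step it finds a reaction energy in electronic energy between the separate, relaxed molecules of the two sides at B3LYP-D3(BJ)/def2-SVP in the gas phase that comes to 8.2 kcal/mol.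

What does the dispersion term contribute? With that term left out, the computed result is a barrier in electronic energy above the separated molecules at B3LYP/def2-SVP//B3LYP-D3(BJ)/def2-SVP in the gas phase that comes to 65.6 kcal/mol. Put as a difference, at B3LYP-D3(BJ)/def2-SVP, in electronic energy, the D3(BJ) dispersion term lowers the barrier, counted from the separated molecules, by 4.1 kcal/mol. For the two sides of the equation the same treatment yields a reaction energy in electronic energy between the separate, relaxed molecules of the two sides at B3LYP/def2-SVP//B3LYP-D3(BJ)/def2-SVP in the gas phase that comes to 6.9 kcal/mol.

Next comes the remaining level, which differs in both functional and basis set. Here the step shows a barrier in electronic energy above the separated molecules at M06-2X/def2-TZVP//B3LYP-D3(BJ)/def2-SVP in the gas phase that comes to 74.5 kcal/mol. The two sides are separated by a reaction energy in electronic energy between the separate, relaxed molecules of the two sides at M06-2X/def2-TZVP//B3LYP-D3(BJ)/def2-SVP in the gas phase that comes to 7.8 kcal/mol. Set against the level of the geometry, in electronic energy in the gas phase, the change from B3LYP-D3(BJ)/def2-SVP to M06-2X/def2-TZVP//B3LYP-D3(BJ)/def2-SVP raises the barrier, counted from the separated molecules, by 13.0 kcal/mol.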